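`[H]/N=[C:9](/C)[CH2:3][N:7]=[C:4]=O`

A methyl group and an imine nitrogen bearing one hydrogen sit on C9, and the methylene carbon C3 next to it carries the nitrogen N7 of an isocyanate group, in the step `[H]/N=[C:9](/C)[CH2:3][N:7]=[C:4]=O>>[H]/N=[C:9](/C)[N:7]1[C:4](=O)[CH2:3]1`. A carbon-carbon bond forms, a carbon-nitrogen bond forms, a carbon-carbon bond breaks and a carbon-nitrogen double bond becomes a single bond: this step and the other members of its class, steps that start from one molecule, taken from a public data set and computed anew, share this pattern of bonds. The sorting looks at the changing bonds and at which of them share an atom, at nothing beyond in the molecule; the members hold up to 10 non-hydrogen atoms. The reactant is one open-chain molecule. Its imine carbon C9 is doubly bonded to the imine nitrogen, and C3 links C9 to N7. N7 is doubly bonded to C4, and C4 is doubly bonded to oxygen, which leaves C4 with two neighbours and no hydrogen. C3 carries two hydrogens and stands two bonds from C4, with N7 between them. C3-C9 breaks, and in the same step C9-N7 forms, which takes C9 off the methylene carbon and puts it on the nitrogen. C3-C4 forms in the same step, and N7-C4 drops to a single bond. At the saddle point the reacting atoms C3, C4, N7 and C9 form a ring of four atoms. New in the product is a three-membered ring of C3, C4 and N7, a lactam in which C4 is the carbonyl carbon and N7 bears C9 as its third neighbour. Electronic energies in the gas phase, barriers from the minimum at the reactant end of the path; both levels on geometries from B3LYP-D3(BJ)/def2-SVP. The barrier of this step: 93.7 kcal/mol at B3LYP-D3(BJ)/def2-SVP; 90.8 kcal/mol at ωB97M-V/def2-TZVP; the move, -2.9 kcal/mol. In its class, 101 steps computed alike, the same change comes to -0.3 kcal/mol in the median and to between -3.8 kcal/mol and +4.2 kcal/mol in eight of ten: this step lies inside that span. The class's median move, -0.3 kcal/mol, is small: what counts on a next step of this class computed alike is the allowance: the barrier at B3LYP-D3(BJ)/def2-SVP with the median added came within 4.5 kcal/mol of the barrier at ωB97M-V/def2-TZVP in eight of ten or more of these steps. With nothing added this step's barriers at B3LYP-D3(BJ)/def2-SVP and at ωB97M-V/def2-TZVP lie 2.9 kcal/mol apart; with the median added the sum reads 93.4 kcal/mol and misses by 2.6 kcal/mol: within the allowance. This step is one of the 101 steps counted.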